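The drawing: `COC(=O)[N:2]=[N+:7]=[N-:5].COC[C:6]1=[CH:9]CCC1>>COC[C@:6]12CCC[C@H:9]1[N:2](C(=O)OC)[N:7]=[N:5]2`. N2 is the azide nitrogen that carries the ester group, N7 is the middle nitrogen with the formal plus charge, and N5 is the terminal nitrogen with the formal minus charge. On the other partner, C6 carries the methoxymethyl group and is part of a five-membered carbon ring. C9 is its ring neighbour across the double bond and bears one hydrogen. Two bonds form: N2-C9 and N5-C6. N2-N7 drops to a single bond, and C9-C6 drops to a single bond. So the nitrogen with the ester group ends up on the ring carbon with the hydrogen, and the terminal nitrogen ends up on the carbon with the methoxymethyl group. At the saddle point the reacting atoms form a ring of five atoms. The step drawn here, read from left to right, is a 1,3-dipolar cycloaddition of an azide to an alkene.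

The saddle point and the minima on both sides were optimised at B3LYP-D3(BJ)/def2-SVP, and each of the other levels here is a single point on those geometries. Here the level is B3LYP-D3(BJ)/def2-SVP in the gas phase, energies are told in electronic energy and a barrier is measured from the separated molecules, save where something else is named. How high is the barrier at each level? For this one saddle point, how far does the number shift from one level to the next, and what happens to the reaction energy?

Shifts come first, taken one functional name after another. From B3LYP-D3(BJ)/def2-SVP to B3LYP/def2-SVP//B3LYP-D3(BJ)/def2-SVP the barrier, counted from the separated molecules, rises by 8.8 kcal/mol; both barriers are in electronic energy in the gas phase. Next in line, from B3LYP-D3(BJ)/def2-SVP to M06-2X/6-31G(d)//B3LYP-D3(BJ)/def2-SVP the barrier, counted from the separated molecules, rises by 4.8 kcal/mol; both barriers are in electronic energy in the gas phase. Keeping that functional name and changing the basis set, from B3LYP-D3(BJ)/def2-SVP to M06-2X/def2-TZVP//B3LYP-D3(BJ)/def2-SVP the barrier, counted from the separated molecules, rises by 10.4 kcal/mol; both barriers are in electronic energy in the gas phase. On to the final pair of levels: from B3LYP-D3(BJ)/def2-SVP to ωB97X-D/6-311+G(d,p)//B3LYP-D3(BJ)/def2-SVP the barrier, counted from the separated molecules, rises by 6.0 kcal/mol; both barriers are in electronic energy in the gas phase. And for the remaining one, from B3LYP-D3(BJ)/def2-SVP to ωB97X-D/def2-SVP//B3LYP-D3(BJ)/def2-SVP the barrier, counted from the separated molecules, rises by 5.0 kcal/mol; both barriers are in electronic energy in the gas phase.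

Now the barriers themselves, with the geometry's own level at the head. The barrier in electronic energy above the separated molecules in the gas phase, always with the saddle point and the minima on both sides as optimised at B3LYP-D3(BJ)/def2-SVP, comes to 11.0 kcal/mol at B3LYP-D3(BJ)/def2-SVP, 19.8 kcal/mol at B3LYP/def2-SVP, 15.8 kcal/mol at M06-2X/6-31G(d), 21.4 kcal/mol at M06-2X/def2-TZVP, 17.0 kcal/mol at ωB97X-D/6-311+G(d,p) and 16.0 kcal/mol at ωB97X-D/def2-SVP.

Now the two sides of the step, products against reactants, at the same levels in the same order. The geometry's own level puts the step at a reaction energy of -34.9 kcal/mol at B3LYP-D3(BJ)/def2-SVP in the gas phase, in electronic energy, between the separate, relaxed molecules of the two sides. Next stands a reaction energy of -26.9 kcal/mol at B3LYP/def2-SVP//B3LYP-D3(BJ)/def2-SVP in the gas phase, in electronic energy, between the separate, relaxed molecules of the two sides. After that comes a reaction energy of -41.1 kcal/mol at M06-2X/6-31G(d)//B3LYP-D3(BJ)/def2-SVP in the gas phase, in electronic energy, between the separate, relaxed molecules of the two sides. Then comes a reaction energy of -32.7 kcal/mol at M06-2X/def2-TZVP//B3LYP-D3(BJ)/def2-SVP in the gas phase, in electronic energy, between the separate, relaxed molecules of the two sides. The fifth entry is a reaction energy of -37.1 kcal/mol at ωB97X-D/6-311+G(d,p)//B3LYP-D3(BJ)/def2-SVP in the gas phase, in electronic energy, between the separate, relaxed molecules of the two sides. The sixth is a reaction energy of -41.1 kcal/mol at ωB97X-D/def2-SVP//B3LYP-D3(BJ)/def2-SVP in the gas phase, in electronic energy, between the separate, relaxed molecules of the two sides.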